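In `CC(C)C[C:7]#[C:1][CH2:3][O:4][CH:6]=[CH2:8]>>CC(C)C[C:7]([CH2:8][CH:6]=[O:4])=[C:1]=[CH2:3]` the bond to make is C8-C7 and the bond to break is O4-C3. As drawn, from left to right, this step is a propargyl Claisen-type [3,3]-sigmatropic rearrangement to an allene. The reactant is a propargyl vinyl ether, an open chain. O4 is the ether oxygen and has two carbon neighbours. On one side stands C3, a methylene carbon that links O4 to the alkyne. On the other stands C6, which bears one hydrogen and is joined to a methylene end, C8, through a carbon-carbon double bond. The alkyne is made up of C1 and C7: C1 has C3 as its one further neighbour, and C7 bears an isobutyl group, the one substituent on the reacting carbons apart from hydrogen. The new bond joins the methylene end of the vinyl group to the alkyne carbon that bears the isobutyl group. The bond that breaks separates O4 from the methylene carbon C3. The reacting atoms are C7, C1, C3, O4, C6 and C8, and at the saddle point they form a ring of six atoms. Beside the one bond made and the one broken, four bonds change their order as drawn. C6-O4 rises to a double bond. C8-C6 drops to a single bond. C3-C1 rises to a double bond. C1-C7 goes from triple to double. The product has an aldehyde at C6, with O4 as its carbonyl oxygen, and an allene over C3, C1 and C7, ending in the methylene carbon C3. C7 now bears the isobutyl group and C8, a methylene carbon that links it to the aldehyde carbon.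

Barriers from the reactant at its lowest located minimum, in electronic energy, in the gas phase, on geometries optimised at B3LYP-D3(BJ)/def2-SVP. From M06-2X/def2-TZVP to ωB97M-V/def2-TZVP this step's barrier goes from 34.8 kcal/mol to 33.2 kcal/mol: by -1.6 kcal/mol. The 112 steps of its class computed alike show -1.2 kcal/mol in the median for that change, eight of ten between -1.8 kcal/mol and -0.9 kcal/mol: this step lies inside that span. In eight of ten or more of these steps the class's median, added to the barrier at M06-2X/def2-TZVP, gave the barrier at ωB97M-V/def2-TZVP to within 0.6 kcal/mol: on a next step of the class computed alike allow for that much. This step's own sum, 33.6 kcal/mol, misses its barrier at ωB97M-V/def2-TZVP by 0.4 kcal/mol: within the allowance; with nothing added the two barriers lie 1.6 kcal/mol apart; this step is itself among the 112 steps counted.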